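At the reactant end of the path, before any bond has started to change, one molecule stands on the left of this reaction and two on the right: `CC(=O)c1ccc([C:6]2=[CH:3][CH2:9]N(C)[CH2:8]2)cc1>>CC(=O)c1ccc(-[c:6]2[cH:3][cH:9]n(C)[cH:8]2)cc1.[H][H]`. The step drawn here, read from left to right, is a loss of dihydrogen from a five-membered ring (a 1,4-elimination across the ring).

The reactant `CC(=O)c1ccc([C:6]2=[CH:3][CH2:9]N(C)[CH2:8]2)cc1` is a dihydropyrrole: a five-membered ring of four carbons and one nitrogen, holding one carbon-carbon double bond. That double bond joins C6 and C3. C6 carries no hydrogen; it bears a benzene ring, and this benzene ring has an acetyl group at the position para to C6. C3, the partner of C6, carries one hydrogen. Going on round the ring, C3 is joined to C9, and C6 is joined to C8. C8 and C9 are the two methylene carbons of the ring. Each of them is bonded to the nitrogen, which bears a methyl group, so the nitrogen stands between the two carbons that give up hydrogen. The neighbours of these two carbons differ on the other side: C8 is bonded to C6, the ring carbon with the aryl group, and C9 is bonded to C3, the ring carbon with a hydrogen. Each methylene carbon holds two hydrogens, and one of each pair is named here after its carbon: H8 on C8 and H9 on C9.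

Now the changes, read from left to right. The bond H9-C9 breaks and the bond C8-H8 breaks, and the new bond H9-H8 forms, which gives dihydrogen `[H][H]`. Inside the ring, C3-C6 drops to a single bond, C9-C3 rises to a double bond, and C6-C8 rises to a double bond. These six changes belong to the same step. The second hydrogen on each methylene carbon stays in place, and the bonds from the nitrogen to C8 and C9 stay in place too. What remains beside dihydrogen is the pyrrole `CC(=O)c1ccc(-[c:6]2[cH:3][cH:9]n(C)[cH:8]2)cc1`, with the same five ring atoms as the reactant. In it C3, C8 and C9 each carry one hydrogen, C6 still carries the aryl group with its acetyl group, and the nitrogen still carries its methyl group.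

A bond's progress is the share made of its change in Wiberg bond order from end to end of the path; the energies, electronic, in the gas phase, at B3LYP-D3(BJ)/def2-SVP, count from the minimum at the reactant end of the path. The barrier comes to 45.5 kcal/mol, the reaction energy to +2.6 kcal/mol. At the saddle point H9-H8 measures 1.12 Å (bond order 0.39), H9-C9 measures 1.51 Å (bond order 0.47) and C8-H8 measures 1.49 Å (bond order 0.49). The 128 steps of its class, computed alike, have a median of 47% for how far the three forming and breaking bonds have come at the saddle point, and eight of ten lie between 45% and 55%; here it is 45% on the mean: this step lies at the lower edge of that span. Cut in two at their median reaction energy, +10.1 kcal/mol, these steps part so: the less uphill half has its saddle points at a median of 45%, the other half at 48%: in this class the bonds have come less far at the saddle points of the less uphill steps; this step is of the less uphill half. Beside two other classes computed alike, from the most downhill on, each with its median reaction energy and the median of how far the bonds have come at its saddle points: 123 steps of the kind a 1,3-dipolar cycloaddition of an azomethine ylide to an alkyne: -67.2 kcal/mol, 21%; 657 steps of the kind a 1,3-dipolar cycloaddition of a diazo compound to an alkene: -23.3 kcal/mol, 34%; this step's own class, 128 steps: +10.1 kcal/mol, 47%. At the more reliable ωB97M-V/def2-TZVP the median reaction energy for the 1,3-dipolar cycloaddition of a diazo compound to an alkene would be about -31 kcal/mol in place of -23.3 kcal/mol.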